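At the saddle point, how far does the methyl carbon stand from the nitrogen and from the bromine, and what does that geometry cost us?

We write the step on the board: `[C@H]([N:8](C)C)(CCCc1ccccc1)CCOC(NC)=O.[CH3:7][Br:2]>>c1c(CCC[C@H]([N+:8](C)([CH3:7])C)CCOC(NC)=O)cccc1.[Br-:2]`. The step is a displacement of halide from an alkyl halide by a tertiary amine.

We begin with what the drawing gives us. N8 carries two methyl groups and a methine carbon. That methine carbon bears a three-carbon chain ending in a phenyl ring, and a two-carbon chain ending in a carbamate. C7 carries three hydrogens and Br2. One bond forms, N8-C7, and one breaks, C7-Br2. On the right, N8 has four carbons around it and a formal positive charge, and the bromine stands alone as an anion.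

Three questions follow for us. How long are the two bonds at the saddle point? How much bonding does each one have there? Which partner gives up charge?

We need two reference lengths. Bromomethane comes with C7-Br2 measuring 1.94 Å in the path's first minimum, and the methylated nitrogen comes with N8-C7 at 1.50 Å at the path's product end.

Now we look at the saddle point itself. The optimised structure has N8-C7 measuring 2.02 Å and C7-Br2 at 2.41 Å at the saddle.

Before we read the bonding, we note that Wiberg bond orders and charges stem from GFN2-xTB. For the two bonds we find an N8-C7 bond order of 0.32 at the saddle point and a C7-Br2 bond order of 0.62.

And the charge? In the calculation, the substrate has given up charge at the saddle point, and the bromomethane has taken up charge at the saddle point.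

That leaves the cost. The energies and coordinates were produced by the neural network potential OrbMol v2. Throughout, barriers start from the separated molecules, in gas-phase electronic energy, where nothing else is named. For this step we arrive at a barrier that comes to 18.1 kcal/mol. The path started from a single starting conformer. The potential stands in for ωB97M-V with def2-TZVPD.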